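Let us put both starting structures on the board: `c1ccc([C:9]#[N+:8][S-:4])cc1`, a chain of C9, N8 and S4 with a phenyl group on C9, and `CCOC[C:1]#[CH:5]`, a terminal alkyne with an ethoxymethyl group on C1 and a hydrogen on C5. The chain has two ends and the triple bond has two ends, so there are two ways of joining them. Both ways end in a five-membered ring carrying a phenyl group and an ethoxymethyl group.

We write the substituted carbon at carbon path as `c1ccc([C:9]#[N+:8][S-:4])cc1.CCOC[C:1]#[CH:5]>>CCOC[c:1]1[c:9](-c2ccccc2)[n:8][s:4][cH:5]1`. There, C9-C1 forms and S4-C5 forms, and in the product `CCOCc1csnc1-c1ccccc1` the carbon bearing the ethoxymethyl group is bonded to the carbon bearing the phenyl group. We write the substituted carbon at sulfur path as `c1ccc([C:9]#[N+:8][S-:4])cc1.CCOC[C:1]#[CH:5]>>CCOC[c:1]1[s:4][n:8][c:9](-c2ccccc2)[cH:5]1`. Here the pairing is crossed: C9-C5 forms and S4-C1 forms, and in the product `CCOCc1cc(-c2ccccc2)ns1` the carbon bearing the ethoxymethyl group is bonded to sulfur. The atoms are the same on both paths; the partner that each end of the chain meets is different.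

That leaves us with some open questions. How far have the new bonds come at each transition state? How high is each barrier, and which path has the lower one? What do the charges on the reacting atoms look like at the two transition states?

Let us fix our terms for bonds and charges: the charges are IAO charges and the bond orders are of Wiberg's kind, in the IAO basis, at B3LYP-D3(BJ)/def2-SVP. We follow the substituted carbon at carbon path up to its saddle point. There, C9-C1 has made 19% of its change in bond order at the transition state of the substituted carbon at carbon path, and S4-C5 has made 21% of its change in bond order. We ask the same of the crossed pairing. C9-C5 has made 20% of its change in bond order at the transition state of the substituted carbon at sulfur path, and S4-C1 has made 17% of its change in bond order. Where on the way do these saddle points stand? The transition state is early in both paths.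

Now we need heights. For all that comes, unless the sentence names something else, read every energy as electronic energy at ωB97M-V/def2-TZVP on geometries from B3LYP-D3(BJ)/def2-SVP in the gas phase and every barrier as measured from the separated molecules. Both paths leave from the same pair of molecules. Let us set their two barriers side by side. From the substituted carbon at carbon path to the substituted carbon at sulfur path the barrier in electronic energy above the separated molecules at ωB97M-V/def2-TZVP//B3LYP-D3(BJ)/def2-SVP in the gas phase goes down by 1.2 kcal/mol, from 11.7 kcal/mol to 10.5 kcal/mol. The substituted carbon at sulfur path is favoured over the substituted carbon at carbon path, of the paths computed.

What about the other end of each path, the two products? The reaction energy in electronic energy between the separate, relaxed molecules of the two sides at ωB97M-V/def2-TZVP//B3LYP-D3(BJ)/def2-SVP in the gas phase on the substituted carbon at carbon path, -87.2 kcal/mol, is lower than that on the substituted carbon at sulfur path, -85.9 kcal/mol.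

Back to the two transition states, to see what sets them apart. On the substituted carbon at carbon path, how do the two new bonds stand against each other? At the transition state of the substituted carbon at carbon path, S4-C5 and C9-C1 are about equally far along. Next the chain carbon C9, which meets a different alkyne carbon on each path. The charge on C9 at the transition state of the substituted carbon at carbon path, 0.11 e, and that at the transition state of the substituted carbon at sulfur path, 0.12 e, are about the same. Then the sulfur end of the chain: the calculation has S4 with a charge of 0.04 e at the transition state of the substituted carbon at carbon path, and on the crossed pairing S4 with a charge of 0.02 e at the transition state of the substituted carbon at sulfur path. The alkyne carbons come next. We read C1 with a charge of -0.11 e at the transition state of the substituted carbon at carbon path beside C5 with a charge of -0.21 e. For the crossed pairing we read C1 with a charge of -0.03 e at the transition state of the substituted carbon at sulfur path beside C5 with a charge of -0.26 e.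

One question remains: how far does the gap between the barriers hang on the level? The barrier in electronic energy above the separated molecules at B3LYP-D3(BJ)/def2-SVP in the gas phase on the substituted carbon at carbon path, 7.4 kcal/mol, is higher than that on the substituted carbon at sulfur path, 6.3 kcal/mol.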